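Start with the structure `C[C:4](N[NH:7][C:9](C)=O)=[O:2]`. Two acetyl groups hang on a nitrogen-nitrogen bond. C4 is the carbonyl carbon of one acetyl group: it carries a methyl group, the double-bonded oxygen O2 and the unlabelled nitrogen. That nitrogen is joined to N7, which holds a hydrogen and the carbonyl carbon C9 of the other acetyl group, and C9 again carries a methyl group and its own oxygen.

The product is `C[C:4]1([O:2][C:9](C)=O)N[NH:7]1`. Here C4 sits in a three-membered ring with both nitrogens and still bears its methyl group and O2. The acetyl group built on C9 now hangs on O2. To get there, N7-C4 forms and closes the small ring, C9-O2 forms, N7-C9 breaks, and C4-O2 drops to a single bond. In plain words, an acetyl group moves from nitrogen to the neighbouring carbonyl oxygen while the nitrogen it leaves attaches itself to the carbonyl carbon. At the saddle point the reacting atoms C4, O2, C9 and N7 make up a ring of four atoms.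

The saddle point and the minima on both sides of it were optimised at B3LYP-D3(BJ)/def2-SVP, and every other level is a single point on those geometries. A word on bookkeeping: unless something else is named, an energy here is an electronic energy at B3LYP-D3(BJ)/def2-SVP in the gas phase, and a barrier is counted from the minimum at the reactant end of the path.

How high is the climb for such a swap? How much does the number move when the level changes, and in which direction?

The shifts come before the barriers. With the same basis set kept, the calculation gives this result: in electronic energy in the gas phase, the change from B3LYP-D3(BJ)/def2-SVP to B3LYP/def2-SVP//B3LYP-D3(BJ)/def2-SVP moves the barrier, counted from the minimum at the reactant end of the path, by 0.4 kcal/mol, which counts as about the same. The next level on these geometries is another matter, and the calculation finds that in electronic energy in the gas phase, the change from B3LYP-D3(BJ)/def2-SVP to M06-2X/def2-TZVP//B3LYP-D3(BJ)/def2-SVP lowers the barrier, counted from the minimum at the reactant end of the path, by 4.3 kcal/mol. For the remaining level the calculation finds that in electronic energy in the gas phase, the change from B3LYP-D3(BJ)/def2-SVP to ωB97M-V/def2-TZVP//B3LYP-D3(BJ)/def2-SVP lowers the barrier, counted from the minimum at the reactant end of the path, by 4.4 kcal/mol.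

Now the heights themselves, in the same order of levels. According to the calculation, the barrier in electronic energy above the minimum at the reactant end of the path in the gas phase, always with the saddle point and the minima on both sides as optimised at B3LYP-D3(BJ)/def2-SVP, comes to 71.2 kcal/mol at B3LYP-D3(BJ)/def2-SVP, 71.6 kcal/mol at B3LYP/def2-SVP, 66.9 kcal/mol at M06-2X/def2-TZVP and 66.8 kcal/mol at ωB97M-V/def2-TZVP.

What of the energy of the product end against the starting end? At the geometry's own level the calculation gives a reaction energy of 37.9 kcal/mol in electronic energy between the minima at the two ends of the path at B3LYP-D3(BJ)/def2-SVP in the gas phase. The second level in the order gives a reaction energy of 37.1 kcal/mol in electronic energy between the minima at the two ends of the path at B3LYP/def2-SVP//B3LYP-D3(BJ)/def2-SVP in the gas phase. Next the calculation gives a reaction energy of 31.0 kcal/mol in electronic energy between the minima at the two ends of the path at M06-2X/def2-TZVP//B3LYP-D3(BJ)/def2-SVP in the gas phase. The remaining level gives a reaction energy of 32.5 kcal/mol in electronic energy between the minima at the two ends of the path at ωB97M-V/def2-TZVP//B3LYP-D3(BJ)/def2-SVP in the gas phase.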